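The question: when `C#[N+][S-]` adds to `C=COC`, two orientations can close the ring, so how high is the barrier of each and how do their transition states differ?

Start with the structures as drawn. In `[CH:8]#[N+:3][S-:7]` the chain runs C8, N3, S7. C8 carries one hydrogen and is triply bonded to N3, N3 carries the formal positive charge, and S7 at the far end carries the formal negative charge. In `CO[CH:9]=[CH2:4]` the double bond joins C9 to C4. C9 carries one hydrogen and the methoxy group, attached through its oxygen, and C4 is a bare methylene end. The termini C8 and S7 meet the two carbons C9 and C4 of the double bond.

Two pairings are open. Each drawn product is a five-membered ring of three carbons, one nitrogen and one sulfur. The path named substituted carbon at carbon is `[CH:8]#[N+:3][S-:7].CO[CH:9]=[CH2:4]>>CO[C@@H:9]1[CH:8]=[N:3][S:7][CH2:4]1`: C8-C9 forms and S7-C4 forms, giving `CO[C@@H]1C=NSC1`. The path named substituted carbon at sulfur is `[CH:8]#[N+:3][S-:7].CO[CH:9]=[CH2:4]>>CO[C@H:9]1[S:7][N:3]=[CH:8][CH2:4]1`: C8-C4 forms and S7-C9 forms, giving `CO[C@@H:9]1[CH2:4][CH:8]=[N:3][S:7]1`, where the methoxy-bearing carbon is bonded to sulfur. On both paths C8-N3 drops to a double bond and C9-C4 drops to a single bond.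

From the structures one would expect the methoxy group to push electron density onto C4. The forecaster reasoned that the filled orbital of the alkene would be largest on C4 and that the empty orbital of the dipole would be concentrated on C8. It argued that the interaction of these two orbitals should control the addition, and that matching them should pair C8 with C4. The forecaster judged that the short bond at C8 would suit the unsubstituted C4, and that the long bond at S7 would accommodate the substituted C9. It reasoned that the oxygen lone pair on C9 could delocalize into the developing carbon-sulfur bond. The forecaster expected that the substituted carbon at sulfur path would have the lower barrier, and that the gap would stay moderate.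

What follows is electronic energy at ωB97M-V/def2-TZVP on geometries from B3LYP-D3(BJ)/def2-SVP in the gas phase wherever nothing else is named, with each barrier counted from the separated molecules. Now the two barriers. The blind forecast that the substituted carbon at sulfur path would have the lower barrier holds: the barrier in electronic energy above the separated molecules at ωB97M-V/def2-TZVP//B3LYP-D3(BJ)/def2-SVP in the gas phase on the substituted carbon at carbon path, 13.3 kcal/mol, is higher than that on the substituted carbon at sulfur path, 8.0 kcal/mol. The gap between them comes next. The blind forecast of 3.5 kcal/mol for the gap by which the substituted carbon at sulfur path would lie below the other, both barriers taken in electronic energy above the separated molecules at ωB97M-V/def2-TZVP//B3LYP-D3(BJ)/def2-SVP in the gas phase, came out 1.8 kcal/mol too small, which counts as a hit. The substituted carbon at sulfur path is favoured over the substituted carbon at carbon path, of the paths computed, and the barrier in electronic energy above the separated molecules at ωB97M-V/def2-TZVP//B3LYP-D3(BJ)/def2-SVP in the gas phase of the substituted carbon at sulfur path lies 5.3 kcal/mol below that of the substituted carbon at carbon path.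

What sets the two transition states apart? For the bonds at these saddle points, by bond order is meant the Wiberg bond order in the IAO basis, at B3LYP-D3(BJ)/def2-SVP. The transition state is early in both paths. Take the pair C8-C9 and S7-C4: C8-C9 stands at 34% of its change in bond order at the transition state of the substituted carbon at carbon path, and S7-C4 stands at 28% of its change in bond order. Now the pair C8-C4 and S7-C9: C8-C4 stands at 28% of its change in bond order at the transition state of the substituted carbon at sulfur path, and S7-C9 stands at 16% of its change in bond order. Set side by side, the mean share of their change in bond order that the two forming bonds have made at the transition state of the substituted carbon at sulfur path, 22%, is smaller than that at the transition state of the substituted carbon at carbon path, 31%. For the balance between the two forming bonds, the synchronicity at the transition state of the substituted carbon at sulfur path, 0.72, is smaller than that at the transition state of the substituted carbon at carbon path, 0.91.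

The two ring products remain to be compared: the reaction energy in electronic energy between the separate, relaxed molecules of the two sides at ωB97M-V/def2-TZVP//B3LYP-D3(BJ)/def2-SVP in the gas phase on the substituted carbon at carbon path, -48.0 kcal/mol, is higher than that on the substituted carbon at sulfur path, -52.0 kcal/mol. For comparison, the barrier in electronic energy above the separated molecules at B3LYP-D3(BJ)/def2-SVP in the gas phase on the substituted carbon at carbon path, 8.5 kcal/mol, is higher than that on the substituted carbon at sulfur path, 2.6 kcal/mol.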